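I start with what is drawn. The reactant is `[H]/N=[CH:3]/[N:5]=[C:6](O)O`. C3 carries H3 and sits between two nitrogens: an imine nitrogen with its own hydrogen on one side, N5 on the other. N5 is doubly bonded to C6, and C6 bears two hydroxyl groups. The product is `N=[C:3]=[N:5][CH:6](O)O`. There the former H3 sits on C6, beside the two hydroxyl groups.

I go through the bonds one at a time. C3-H3 breaks. C6-H3 forms. C3-N5 rises to a double bond. C6-N5 drops to a single bond. That is a hydrogen passing from one carbon to the other across the nitrogen that joins them. I commit to that.

What shape does the saddle point take? The reacting atoms are C3, H3, C6 and N5, and at the saddle point they form a ring of four atoms. The saddle point and the minima on both sides of it were optimised at B3LYP-D3(BJ)/def2-SVP. Every other level is a single point on those geometries.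

Now my questions. How high is the barrier for this hydrogen transfer? What number does each of the other levels give for it? What does the step cost or give back from one end of the path to the other? By how much does each level shift the barrier against the level of the geometries?

One convention before any energy: unless something else is named, an energy here is an electronic energy at B3LYP-D3(BJ)/def2-SVP in the gas phase, and a barrier is counted from the minimum at the reactant end of the path.

Barriers come next. In the calculation, the barrier in electronic energy above the minimum at the reactant end of the path in the gas phase, always with the saddle point and the minima on both sides as optimised at B3LYP-D3(BJ)/def2-SVP, comes to 69.4 kcal/mol at B3LYP-D3(BJ)/def2-SVP, 71.4 kcal/mol at M06-2X/def2-TZVP and 70.3 kcal/mol at ωB97M-V/def2-TZVP.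

Then the reaction energies, level by level. At the geometry's own level I find a 9.7 kcal/mol reaction energy in electronic energy between the minima at the two ends of the path at B3LYP-D3(BJ)/def2-SVP in the gas phase. The next level has an 8.0 kcal/mol reaction energy in electronic energy between the minima at the two ends of the path at M06-2X/def2-TZVP//B3LYP-D3(BJ)/def2-SVP in the gas phase. The third one shows a 9.1 kcal/mol reaction energy in electronic energy between the minima at the two ends of the path at ωB97M-V/def2-TZVP//B3LYP-D3(BJ)/def2-SVP in the gas phase.

The shifts remain, in the same order of levels. Set against B3LYP-D3(BJ)/def2-SVP, M06-2X/def2-TZVP//B3LYP-D3(BJ)/def2-SVP raises the barrier, counted from the minimum at the reactant end of the path, by 2.1 kcal/mol, both in electronic energy in the gas phase. Set against B3LYP-D3(BJ)/def2-SVP, ωB97M-V/def2-TZVP//B3LYP-D3(BJ)/def2-SVP moves the barrier, counted from the minimum at the reactant end of the path, by 1.0 kcal/mol, which counts as about the same, both in electronic energy in the gas phase.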